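Before trusting any number, look at the drawing: `C/[CH:8]=[N+:3](/C)[O-:1].C[C:5](C)=[CH2:2]>>C[C@@H:8]1[N:3](C)[O:1][C:5](C)(C)[CH2:2]1`. C8 carries a methyl group and one hydrogen, and it is double-bonded to N3. N3 bears the positive charge and a methyl group of its own, and O1 on it bears the negative charge. On the other partner, C2 is a methylene end, and C5 beside it carries two methyl groups.

As drawn, from left to right, this step is a 1,3-dipolar cycloaddition of a nitrone to an alkene.

C8-C2 and O1-C5 form, and C8-N3 and C2-C5 each drop to a single bond. The product as drawn is a five-membered ring. The drawing fixes no height, so what could be argued before any calculation?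

The forecaster reasoned that the alkene would have no activating acceptor to help the step along. It expected the two methyl groups on C5 and the methyl group on C8 to raise the barrier a little. For the energy of the step, the forecaster reasoned that two pi bonds would be traded for two sigma bonds. It expected the weak nitrogen-oxygen single bond of the product to keep the energy release in check.

What has to be known now is the height of the saddle point. What follows is electronic energy at ωB97M-V/def2-TZVP on geometries from B3LYP-D3(BJ)/def2-SVP in the gas phase, with each barrier counted from the separated molecules, wherever nothing else is named. The calculation gives a barrier of 15.9 kcal/mol at ωB97M-V/def2-TZVP//B3LYP-D3(BJ)/def2-SVP in the gas phase, in electronic energy, above the separated molecules. The blind forecast of 15.0 kcal/mol for the barrier in electronic energy above the separated molecules at ωB97M-V/def2-TZVP//B3LYP-D3(BJ)/def2-SVP in the gas phase came out 0.9 kcal/mol too low, which counts as a hit.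

So far the count holds bare electronic energy. Zero-point energy is the first thing to ask about, and with it the saddle point stands at a barrier of 17.6 kcal/mol at ωB97M-V/def2-TZVP//B3LYP-D3(BJ)/def2-SVP in the gas phase, in electronic energy with zero-point energy, above the separated molecules. Enthalpy brings a barrier of 16.7 kcal/mol at ωB97M-V/def2-TZVP//B3LYP-D3(BJ)/def2-SVP in the gas phase, in enthalpy, above the separated molecules. Free energy yields a barrier of 30.6 kcal/mol at ωB97M-V/def2-TZVP//B3LYP-D3(BJ)/def2-SVP in the gas phase, in free energy (harmonic, 1 atm), above the separated molecules.

Can that last figure be trusted with its soft vibrations? The treatment of low modes after Grimme places each vibration's entropy between that of a harmonic oscillator and that of a free rotor, closer to the rotor the softer the vibration, while zero-point energy and enthalpy stay harmonic. With it the count stands at a barrier of 30.6 kcal/mol at ωB97M-V/def2-TZVP//B3LYP-D3(BJ)/def2-SVP in the gas phase, in free energy (low modes after Grimme, 1 atm), above the separated molecules. The standard state remains to be asked about, and here the molar choice brings a barrier of 28.7 kcal/mol at ωB97M-V/def2-TZVP//B3LYP-D3(BJ)/def2-SVP in the gas phase, in free energy (low modes after Grimme, 1 M), above the separated molecules.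

All of this starts from the separated molecules. Is that the only place to start from? The two partners also form a complex, and that zero carries a barrier of 21.4 kcal/mol at ωB97M-V/def2-TZVP//B3LYP-D3(BJ)/def2-SVP in the gas phase, in electronic energy, above the complex of the two partners. In free energy the same zero carries a barrier of 24.3 kcal/mol at ωB97M-V/def2-TZVP//B3LYP-D3(BJ)/def2-SVP in the gas phase, in free energy (low modes after Grimme, 1 M), above the complex of the two partners.

Where does the step lead? The calculation arrives at a reaction energy of -35.0 kcal/mol at ωB97M-V/def2-TZVP//B3LYP-D3(BJ)/def2-SVP in the gas phase, in electronic energy, between the separate, relaxed molecules of the two sides. The blind forecast of -28.0 kcal/mol for the reaction energy in electronic energy between the separate, relaxed molecules of the two sides at ωB97M-V/def2-TZVP//B3LYP-D3(BJ)/def2-SVP in the gas phase came out 7.0 kcal/mol too high. The step also has a reaction energy of -26.4 kcal/mol at ωB97M-V/def2-TZVP//B3LYP-D3(BJ)/def2-SVP in the gas phase, in electronic energy, between the minima at the two ends of the path. It further has a reaction energy of -20.1 kcal/mol at B3LYP-D3(BJ)/def2-SVP in the gas phase, in electronic energy, between the minima at the two ends of the path.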